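For the step `CC(C)(C)/[CH:4]=[CH:7]/[CH2:6][B:2](C)C>>CC(C)(C)[C@@H:4]([B:2](C)C)[CH:7]=[CH2:6]`, which bonds change between which atoms, and what does the calculation give for its barrier? B2-C4 has to be made and B2-C6 has to be broken. As drawn, from left to right, this step is a 1,3-borotropic shift of an allylboron compound. Reactant and product are isomers, both neutral, and no atom in either bears a formal charge. In the reactant, B2 carries two methyl groups and a third carbon, C6, and has these three carbon neighbours and no others. C6 is a methylene carbon with two hydrogens, and its remaining bond goes to C7. C7 bears one hydrogen and is joined by a double bond to C4. C4 bears one hydrogen and a tert-butyl group, and across the double bond between C7 and C4 the tert-butyl group and C6 are drawn trans. The reacting atoms therefore include a chain of three carbons, C6, C7 and C4, with boron on the end at C6 and the tert-butyl group on the end at C4. The two bonds inside that chain change in the same step: C6-C7 rises to a double bond and C7-C4 drops to a single bond. The two methyl groups on B2, the tert-butyl group on C4 and all the hydrogens keep their places. In the product, B2 is bonded to C4 and the two methyl groups, and C6 is a terminal methylene carbon in the new double bond to C7. C4 now bears B2, the tert-butyl group, one hydrogen and C7, four different groups. The product has one stereocentre, at C4, drawn with a single configuration. Electronic energies in the gas phase, barriers from the reactant at its lowest located minimum; both levels on geometries from B3LYP-D3(BJ)/def2-SVP. Between B3LYP/def2-SVP and B3LYP-D3(BJ)/def2-SVP this step's barrier moves by -2.7 kcal/mol: from 18.5 kcal/mol to 15.8 kcal/mol. For that change the class's median is -2.5 kcal/mol over 87 steps computed alike; eight of ten lie between -3.1 kcal/mol and -1.6 kcal/mol; this step lies inside that span. What to allow for on a next step of this class computed alike: 0.9 kcal/mol around the barrier at B3LYP/def2-SVP with the class's median added, as in eight of ten or more of these steps. This step's own sum, 16.0 kcal/mol, misses its barrier at B3LYP-D3(BJ)/def2-SVP by 0.2 kcal/mol: within the allowance; with nothing added the two barriers lie 2.7 kcal/mol apart; this step is itself among the 87 steps counted.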